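First sight of the structures: `Cl[C:1]([CH:7]=[C:6]=[O:4])=[O:3].CC(C)(C)C[C:5](C)=[O:2]>>CC(C)(C)C[C@@:5]1(C)[O:3][C:1](Cl)=[CH:7][C:6](=[O:4])[O:2]1`. The forecaster thought at once of the six-membered ring in the product. The step drawn here, read from left to right, is a [4+2] cycloaddition of an alpha-oxoketene with a carbonyl compound to a 1,3-dioxin-4-one. Partner A is `[O:4]=[C:6]=[CH:7][C:1](=[O:3])Cl`, which bears C1, O3, O4, C6 and C7, and partner B is `C[C:5](=[O:2])CC(C)(C)C`, which bears O2 and C5.

What can be read off the drawing? C1 carries the chlorine and the carbonyl oxygen O3, C7 links C1 to the ketene carbon C6, and C6 bears O4. In the other molecule the carbonyl carbon C5 carries a methyl group and a methylene group with a tert-butyl group on it. Two bonds form, O3-C5 and C6-O2. C1-C7 gains double-bond character, while O3-C1, C7-C6 and C5-O2 each drop to a single bond. Three things have to be known: how long the two forming bonds are at the saddle point, how far along the path that point stands, and how high it lies.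

The forecaster reasoned that the two bond formations should be very unequal. It reasoned that C6 should be strongly electrophilic with the chlorine on C1 pulling electron density away. The ketone oxygen O2 was expected to add readily through its lone pairs, so C6-O2 should be well advanced at the transition state. O3-C5 was expected to stay long, since the acyl oxygen should be a weak nucleophile and C5 should become electrophilic only once charge had built up on O2. The forecaster concluded that the transition state should be early in overall geometry. It argued that a simple dialkyl ketone should be a poor two-atom partner, and that the barrier from the complex should be set by this.

How long are the forming bonds at the saddle point? The optimised structure has C6-O2 measuring 1.70 Å at the transition state. The forecast of 1.85 Å for C6-O2 was 0.15 Å too long, which counts as a hit. The other forming bond is O3-C5 measuring 2.30 Å. The forecast of 2.45 Å for O3-C5 was 0.15 Å too long, which counts as a hit. For scale, the product carries O3-C5 measuring 1.47 Å at the product end of the path and C6-O2 measuring 1.38 Å.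

Lengths alone leave open how far each bond has come, and that needs a measure of bonding. Here by bond order is meant the Wiberg bond order in the IAO basis, by charge the IAO charge, at B3LYP-D3(BJ)/def2-SVP. The calculation assigns a C6-O2 bond order of 0.50 at the transition state and an O3-C5 bond order of 0.11. Among the ring's other bonds, the saddle point shows a C1-C7 bond order of 1.27, an O3-C1 bond order of 1.66 and a C7-C6 bond order of 1.35. As a share of the whole change, C6-O2 stands at 51% of its change in bond order, and O3-C5 stands at 13% of its change in bond order. On average the two forming bonds stand at 32% of their change in bond order. The saddle point carries a synchronicity of 0.40 at the transition state. The blind forecast that the transition state would be early holds: the saddle point is early.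

Which orbital pair faces the narrower gap? The gap from the HOMO of partner A to the LUMO of partner B at B3LYP-D3(BJ)/def2-SVP, 7.4 eV, is larger than the gap from the HOMO of partner B to the LUMO of partner A at B3LYP-D3(BJ)/def2-SVP, 4.3 eV.

What remains is the question of cost. Energies are given in electronic energy at ωB97M-V/def2-TZVP//B3LYP-D3(BJ)/def2-SVP in the gas phase, unless something else is named, and a barrier is counted from the complex of the two partners. On the price of reshaping, the electronic distortion energy of partner A at B3LYP-D3(BJ)/def2-SVP in the gas phase, 23.0 kcal/mol, is larger than that of partner B, 4.1 kcal/mol. Against this stands an electronic interaction energy of -28.9 kcal/mol between the two distorted partners at the transition state at B3LYP-D3(BJ)/def2-SVP in the gas phase. The step as a whole closes with a reaction energy of -9.6 kcal/mol in electronic energy between the minima at the two ends of the path at ωB97M-V/def2-TZVP//B3LYP-D3(BJ)/def2-SVP in the gas phase. The height of the saddle point comes out as a barrier of 9.4 kcal/mol in electronic energy above the complex of the two partners at ωB97M-V/def2-TZVP//B3LYP-D3(BJ)/def2-SVP in the gas phase. The blind forecast of 18.0 kcal/mol for the barrier in electronic energy above the complex of the two partners at ωB97M-V/def2-TZVP//B3LYP-D3(BJ)/def2-SVP in the gas phase was 8.6 kcal/mol too high.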